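Read from the drawing `C[N+:2](=[CH2:5])[CH2-:6].c1ccc([C:7]#[CH:8])nc1>>C[N:2]1[CH2:5][CH:8]=[C:7](c2ccccn2)[CH2:6]1`, the groups at the reacting atoms are these: a methyl group sits on N2, the central atom of the unit made of C5, N2 and C6, and a pyridine ring sits on C7, joined through the ring carbon next to the ring nitrogen. As drawn, from left to right, this step is a 1,3-dipolar cycloaddition of an azomethine ylide to an alkyne. The ylide `[CH2:5]=[N+:2]([CH2-:6])C` is a neutral molecule with two formal charges: N2 carries the positive one, and C6, a methylene end, carries the negative one. C5, the other methylene end, is double-bonded to N2. The alkyne `[CH:8]#[C:7]c1ccccn1` has its triple bond between C7 and C8, and C8 is the terminal carbon, with one hydrogen. The product `C[N:2]1[CH2:5][CH:8]=[C:7](c2ccccn2)[CH2:6]1` is a single molecule built on a ring of five atoms: N2, C5, C8, C7 and C6. Two bonds form: C5-C8 joins one methylene end of the ylide to the terminal alkyne carbon, and C6-C7 joins the other methylene end to the carbon that bears the pyridine ring. No bond is gone outright on the product side: C5-N2 drops to a single bond, and C8-C7 drops to a double bond. The formal charges on N2 and C6 are gone on the product side, where N2 is a neutral amine nitrogen. The two reaction energies told here are taken between the separate, relaxed molecules of the two sides, as the product side's energy less the reactant side's; the geometries, the harmonic frequencies and the energies all come from one level, B3LYP-D3(BJ)/def2-SVP in the gas phase; the class is one in which two molecules become one; free energies are for ideal gases at 298.15 K, each species at 1 atm. For this step the calculation gives a reaction energy of -89.9 kcal/mol in electronic energy and of -71.0 kcal/mol in free energy: its correction is +18.9 kcal/mol. By itself the entropy term is +14.9 kcal/mol: of two molecules' translation and rotation only one molecule's is left in the product; the remaining +4.0 kcal/mol of the correction comes from zero-point energy and thermal enthalpy. Leaving the class aside and counting all 22,021 computed steps in which two molecules become one, none larger than 28 non-hydrogen atoms, +18.1 kcal/mol is the median correction, and from +16.1 kcal/mol to +19.7 kcal/mol lie four in five; without a class to go by, the estimate is the electronic reaction energy plus 18.1 kcal/mol, give or take 2.0 kcal/mol. That margin comes from the classes counted, most of them cycloadditions, and does not hold for every class: many steps that join two molecules add only about 15 kcal/mol. For the 482 steps counted in this class alone the correction has a median of +17.9 kcal/mol and spans +16.3 kcal/mol to +19.5 kcal/mol in four cases of five; this step lies inside that range. To estimate the reaction energy in free energy of a further step of this class, add 17.9 kcal/mol to its electronic reaction energy and allow 1.6 kcal/mol, as far as that range reaches from the median; the two margins come from how far the corrections scatter; the error of the level itself is in neither. On this step, by the count of molecules alone, -89.9 kcal/mol plus 18.1 kcal/mol gives -71.8 kcal/mol, 0.8 kcal/mol from the computed -71.0 kcal/mol: inside the count's margin of 2.0 kcal/mol. The class's rule, worked likewise: -89.9 kcal/mol plus 17.9 kcal/mol gives -72.0 kcal/mol, 1.0 kcal/mol from the computed -71.0 kcal/mol, inside the class's margin of 1.6 kcal/mol; of the two the rule by the count of molecules lands nearer.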